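In `CC(C)(C)[CH2:1][C:5][N:3](C)C>>CC(C)(C)/[CH:1]=[CH:5]/[N:3](C)C`, H1-C5 has to be made and H1-C1 broken, but what does that do to the two molecules?

As drawn, from left to right, this step is a 1,2-shift of hydrogen in a singlet carbene.

Let us read the left side of the arrow. The reactant is a carbene in which C5 is the carbene carbon: it bears the dimethylamino group through N3 and carries no hydrogen. Its neighbour C1 is a methylene carbon with the tert-butyl group on it, and H1 is one of its two hydrogens.

Now the right side. The bond H1-C1 is gone there, and H1-C5 is new, so H1 has passed from C1 to the carbene carbon. The product is an enamine, and each of the atoms C1 and C5 bears one hydrogen. C1-C5 is drawn single in the reactant and rises to a double bond in the product. Across that double bond, the dimethylamino group on C5 and the tert-butyl group on C1 stand trans as drawn. The carbene centre of the left side has no counterpart in this product.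

The two reaction energies told here are taken between the reactant and the product, each at its lowest located minimum, as the product side's energy less the reactant side's; everything here is at B3LYP-D3(BJ)/def2-SVP in the gas phase, the geometries and harmonic frequencies too; throughout this class one molecule becomes another. This step's reaction energy is -33.2 kcal/mol in electronic energy and -32.1 kcal/mol with zero-point energy: a correction of +1.1 kcal/mol. With the count of molecules unchanged no vibration is won from free motion or lost to it; each vibration holds zero-point energy even at absolute zero, and the correction comes from how stiff the vibrations are on either side. Class aside, over 14,077 computed steps in which one molecule becomes another, none larger than 26 non-hydrogen atoms, the middle one of the corrections is 0.0 kcal/mol; four in five stay between -0.9 kcal/mol and +1.8 kcal/mol; a step of an unknown class can go by its electronic reaction energy alone, give or take 1.8 kcal/mol. Within the class, over 117 counted steps, the correction has its median at +1.6 kcal/mol; +0.8 kcal/mol to +2.0 kcal/mol holds four of five; this step's own correction lies inside that range. For a further step of the class: add 1.6 kcal/mol to its electronic reaction energy to obtain the one with zero-point energy; margin 0.8 kcal/mol, as far as that range reaches from the median; what the margin covers is the correction's spread, not the error of a reaction energy. On this step the coarser rule adds nothing: -33.2 kcal/mol against -32.1 kcal/mol computed, 1.1 kcal/mol apart, inside the coarser rule's margin of 1.8 kcal/mol. By the class's rule the estimate is -33.2 kcal/mol plus 1.6 kcal/mol, or -31.6 kcal/mol: a gap of 0.5 kcal/mol to the computed -32.1 kcal/mol, inside that rule's margin of 0.8 kcal/mol; on this step the class's rule is the closer of the two.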